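Reading the drawing, `O=[N+]([O-])c1ccc([C:5]([O:8][CH2:3][CH:4]=[CH2:6])=[CH2:9])cc1>>O=[N+]([O-])c1ccc([C:5](=[O:8])[CH2:9][CH2:6][CH:4]=[CH2:3])cc1`, the benzene ring with its para nitro group sits on C5, right beside O8 and the methylene end C9. On the other side of O8 stands a plain allyl group: C3 on the oxygen, then C4, then the methylene end C6. No other group sits on these atoms. To get from the left side to the right, C9-C6 forms and O8-C3 breaks. C5-O8 rises to a double bond and C3-C4 rises to a double bond, while C9-C5 and C4-C6 each drop to a single bond. The product is a ketone at C5, and its chain ends in the double bond between C4 and C3.

The step drawn here, read from left to right, is a Claisen-type [3,3]-sigmatropic rearrangement of an allyl vinyl or allyl aryl ether, sulfide or amine.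

In the calculation, the six reacting atoms at the saddle point form a ring with a chair shape. That saddle point and the minima on both sides were optimised at B3LYP-D3(BJ)/def2-SVP, and each other level here is a single point on those structures. How high is the barrier at the level of the structures themselves? And what number does each other level put on the same step?

The setting, unless another is named: electronic energy, B3LYP-D3(BJ)/def2-SVP, the gas phase, with a barrier measured from the reactant at its lowest located minimum. For this ether the calculation has a barrier of 24.2 kcal/mol at B3LYP-D3(BJ)/def2-SVP in the gas phase, in electronic energy, above the reactant at its lowest located minimum. The overall step comes with a -19.1 kcal/mol reaction energy at B3LYP-D3(BJ)/def2-SVP in the gas phase, in electronic energy, between the reactant and the product, each at its lowest located minimum.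

What comes out with the functional changed and the basis set kept? On the same geometries, the next level returns a barrier of 26.4 kcal/mol at PBE0-D3(BJ)/def2-SVP//B3LYP-D3(BJ)/def2-SVP in the gas phase, in electronic energy, above the reactant at its lowest located minimum. For the overall step it has a -20.5 kcal/mol reaction energy at PBE0-D3(BJ)/def2-SVP//B3LYP-D3(BJ)/def2-SVP in the gas phase, in electronic energy, between the reactant and the product, each at its lowest located minimum. With B3LYP-D3(BJ)/def2-SVP as the reference, PBE0-D3(BJ)/def2-SVP//B3LYP-D3(BJ)/def2-SVP gives a barrier, counted from the reactant at its lowest located minimum, that is 2.2 kcal/mol higher, in electronic energy in the gas phase.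

The next level changes the functional and the basis set at once. On the same geometries it comes to a barrier of 28.7 kcal/mol at M06-2X/6-31G(d)//B3LYP-D3(BJ)/def2-SVP in the gas phase, in electronic energy, above the reactant at its lowest located minimum. The overall step then stands at a -19.0 kcal/mol reaction energy at M06-2X/6-31G(d)//B3LYP-D3(BJ)/def2-SVP in the gas phase, in electronic energy, between the reactant and the product, each at its lowest located minimum. With B3LYP-D3(BJ)/def2-SVP as the reference, M06-2X/6-31G(d)//B3LYP-D3(BJ)/def2-SVP gives a barrier, counted from the reactant at its lowest located minimum, that is 4.5 kcal/mol higher, in electronic energy in the gas phase.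

The remaining level changes both again. On the same structures it yields a barrier of 29.4 kcal/mol at ωB97M-V/def2-TZVP//B3LYP-D3(BJ)/def2-SVP in the gas phase, in electronic energy, above the reactant at its lowest located minimum. For the overall step it yields a -19.7 kcal/mol reaction energy at ωB97M-V/def2-TZVP//B3LYP-D3(BJ)/def2-SVP in the gas phase, in electronic energy, between the reactant and the product, each at its lowest located minimum. With B3LYP-D3(BJ)/def2-SVP as the reference, ωB97M-V/def2-TZVP//B3LYP-D3(BJ)/def2-SVP gives a barrier, counted from the reactant at its lowest located minimum, that is 5.2 kcal/mol higher, in electronic energy in the gas phase.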